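`NC([N:7]=[CH2:3])[C:6](N)=[C:2]=[NH:1]`

One bond has to be made here, C2-N7, and as drawn none has to be broken outright. In the starting material `NC([N:7]=[CH2:3])[C:6](N)=[C:2]=[NH:1]` the imine nitrogen N7 carries the methylene carbon C3 by a double bond, and it is joined through one saturated carbon, the one bearing an amino group, to C6. C6 carries a second amino group and is doubly bonded to C2, which is in turn doubly bonded to N1. So N7 and C2 are already held in one chain, with two carbons between them, and joining them closes a small ring. In the product `[H]/[N:1]=[C:2]1\[N:7]([CH2-:3])[C@H](N)[C:6]1=[NH2+]` the C2-N7 bond forms, C3-N7 drops to a single bond and leaves a formal negative charge on C3, and C2-C6 drops to a single bond while the amino nitrogen on C6 becomes doubly bonded to that carbon and takes up a formal positive charge. At the saddle point the reacting atoms form a ring of four atoms.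

A neutral chain turns into a small ring with separated formal charges. How high is the climb to that saddle point, and where does the product end lie against the starting end? And how much does the answer move when the same structures are handed to another level?

Before any energy, the convention: barriers are counted from the minimum at the reactant end of the path; unless something else is named they are given in electronic energy, in the gas phase, at B3LYP-D3(BJ)/def2-SVP. For the climb the calculation gives a 22.7 kcal/mol barrier in electronic energy above the minimum at the reactant end of the path at B3LYP-D3(BJ)/def2-SVP in the gas phase. For the product end it gives a reaction energy of 13.6 kcal/mol in electronic energy between the minima at the two ends of the path at B3LYP-D3(BJ)/def2-SVP in the gas phase.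

Next the sister level with the same basis set. The calculation gives a 22.6 kcal/mol barrier in electronic energy above the minimum at the reactant end of the path at B3LYP/def2-SVP//B3LYP-D3(BJ)/def2-SVP in the gas phase, and going from B3LYP-D3(BJ)/def2-SVP to B3LYP/def2-SVP//B3LYP-D3(BJ)/def2-SVP, in electronic energy in the gas phase, moves the barrier, counted from the minimum at the reactant end of the path, by 0.0 kcal/mol, which counts as about the same. The product end comes out with a reaction energy of 13.7 kcal/mol in electronic energy between the minima at the two ends of the path at B3LYP/def2-SVP//B3LYP-D3(BJ)/def2-SVP in the gas phase.

Two levels remain, and they share the other basis set. The calculation gives a 28.1 kcal/mol barrier in electronic energy above the minimum at the reactant end of the path at M06-2X/def2-TZVP//B3LYP-D3(BJ)/def2-SVP in the gas phase. Against the starting number, going from B3LYP-D3(BJ)/def2-SVP to M06-2X/def2-TZVP//B3LYP-D3(BJ)/def2-SVP, in electronic energy in the gas phase, raises the barrier, counted from the minimum at the reactant end of the path, by 5.4 kcal/mol. For the product end it gives a reaction energy of 19.6 kcal/mol in electronic energy between the minima at the two ends of the path at M06-2X/def2-TZVP//B3LYP-D3(BJ)/def2-SVP in the gas phase.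

What does the remaining level make of the same structures? The calculation gives a 28.3 kcal/mol barrier in electronic energy above the minimum at the reactant end of the path at ωB97M-V/def2-TZVP//B3LYP-D3(BJ)/def2-SVP in the gas phase. The product end comes with a reaction energy of 21.5 kcal/mol in electronic energy between the minima at the two ends of the path at ωB97M-V/def2-TZVP//B3LYP-D3(BJ)/def2-SVP in the gas phase. As for the climb, going from B3LYP-D3(BJ)/def2-SVP to ωB97M-V/def2-TZVP//B3LYP-D3(BJ)/def2-SVP, in electronic energy in the gas phase, raises the barrier, counted from the minimum at the reactant end of the path, by 5.6 kcal/mol.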